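Which groups sit at the reacting atoms of `CCO[C:8](=O)[CH-:2][N+:4](C)(C)[CH2:6][CH:7]=[CH2:1]`? C2 bears a formal negative charge, one hydrogen and the carbonyl carbon C8 of the ethyl ester group, and it is bonded to N4. N4 bears a formal positive charge and two methyl groups, besides C2 and the methylene carbon C6. C6 is bonded to C7, which bears one hydrogen, and C7 is joined by a double bond to the methylene end C1.

What stands on the other side of the arrow? The species drawn there is `CCO[C:8](=O)[C@H:2]([CH2:1][CH:7]=[CH2:6])[N:4](C)C`. The step drawn here, read from left to right, is a [2,3]-sigmatropic rearrangement of an allylic sulfonium or ammonium ylide.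

Which sigma bond is lost? N4 and C6 are bonded in the reactant and stand apart in the product: C6-N4 breaks.

Which sigma bond is new? C1 and C2 share no bond in the reactant, and they are bonded in the product: C1-C2 forms. The three-carbon chain has thus left nitrogen through C6 and is attached to C2 through C1.

What becomes of the double bond? C1-C7 drops to a single bond, and C7-C6 rises to a double bond.

What does each reacting atom bear in the product? N4 is a neutral amine nitrogen with its two methyl groups and C2. C2 carries no formal charge and bears one hydrogen, C8, N4 and C1, and it is drawn with a defined configuration. C1 is a methylene group between C2 and C7, and C6 is the methylene end of the double bond.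

Geometries from B3LYP-D3(BJ)/def2-SVP; on them electronic energies in the gas phase, barriers from the reactant at its lowest located minimum.

This step's barrier reads 8.6 kcal/mol at B3LYP-D3(BJ)/def2-SVP and 14.8 kcal/mol at ωB97M-V/def2-TZVP, a move by +6.2 kcal/mol. The 31 steps of its class computed alike show +6.3 kcal/mol in the median for that change, eight of ten between +4.0 kcal/mol and +8.8 kcal/mol: this step lies inside that span. For a next step of this class computed alike: add the class's median to the barrier at B3LYP-D3(BJ)/def2-SVP and allow for 2.5 kcal/mol: in eight of ten or more of these steps the sum lay that near the barrier at ωB97M-V/def2-TZVP. For this step too the sum came within the allowance: 14.9 kcal/mol, 0.1 kcal/mol from its barrier at ωB97M-V/def2-TZVP; taken as it is, the barrier at B3LYP-D3(BJ)/def2-SVP misses that at ωB97M-V/def2-TZVP by 6.2 kcal/mol; this step is one of the 31 steps counted.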